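`CO[C:1]1=[CH:6][CH:5]=[CH:3][C@@H:7]1[SiH3:9]>>CO[C:1]1([SiH3:9])[CH:6]=[CH:5][CH:3]=[CH:7]1`

`Brc1ccc([C:1]2=[CH:6][CH:5]=[CH:3][C@@H:7]2[SiH3:9])cc1>>Brc1ccc([C:1]2([SiH3:9])[CH:7]=[CH:3][CH:5]=[CH:6]2)cc1`

The two reactions shown share their class: either one, taken from left to right as drawn, is a [1,5]-sigmatropic shift of a silyl group around a cyclopentadiene ring.

One group is exchanged between the two reactions: the methoxy member carries a methoxy group on C1, joined through its oxygen, and the 4-bromophenyl member carries a 4-bromophenyl group on C1, joined through a carbon of the benzene ring, with the bromine at the opposite ring position. On the left-hand side of each reaction stands a five-membered ring of C1, C6, C5, C3 and C7, in which C7 bears the silyl group and one hydrogen, and C1 bears no hydrogen. On the right-hand side stands the isomer in which C1 bears the silyl group beside the exchanged group, and C7 bears one hydrogen. Si9-C1 is the new bond of the right-hand side, and Si9-C7 is lost. The ring bonds C7-C3 and C6-C5 are single on the left-hand side and double on the right-hand side; C1-C6 and C5-C3 are double on the left-hand side and single on the right-hand side. The exchanged group sits on an atom whose bonds change, on both sides: on the left-hand side C1 is next to C7, the carbon bearing silicon, and on the right-hand side C1 is itself the carbon bearing silicon.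

Both reaction energies are defined alike: the difference between the reactant and the product, each at its lowest located minimum, with the left-hand side subtracted; the four numbers rest on the structures optimised at B3LYP-D3(BJ)/def2-SVP; the four reaction energies are electronic energies, computed for the gas phase; a difference of 1.0 kcal/mol or less is too close to call; above that, the lower reaction energy is the more negative or less positive one. Taken at B3LYP-D3(BJ)/def2-SVP, the reaction energy is 14.8 kcal/mol in the methoxy member's case and 7.7 kcal/mol in the 4-bromophenyl member's: a difference of 7.1 kcal/mol, and the 4-bromophenyl member lies lower. For the reaction energy at B3LYP-D3(BJ)/def2-TZVP the calculation returns 14.1 kcal/mol for the methoxy member and 7.3 kcal/mol for the 4-bromophenyl member: a difference of 6.8 kcal/mol, and the 4-bromophenyl member lies lower. Subtracting the methoxy member's reaction energy from the 4-bromophenyl member's gives the energy of a formal exchange: the 4-bromophenyl member's reaction forwards, the methoxy member's backwards. Between B3LYP-D3(BJ)/def2-SVP and B3LYP-D3(BJ)/def2-TZVP the shifts in reaction energy are -0.7 kcal/mol for the methoxy member, -0.4 kcal/mol for the 4-bromophenyl member; that takes the difference from -7.1 kcal/mol to -6.8 kcal/mol: a change of 0.3 kcal/mol. In this class, where 132 pairs of 107 reactions are counted, a reaction energy shifts by 0.4 kcal/mol in the median, a difference by 0.4 kcal/mol (sizes only); eight in ten differences change by 0.8 kcal/mol at most; 112 pairs can be ranked at B3LYP-D3(BJ)/def2-SVP, and at B3LYP-D3(BJ)/def2-TZVP the ranking is unchanged in 101, reversed in none and lost, as too close, in 11; this pair was itself counted. In the case of one more pair from this class, take the difference as it stands at B3LYP-D3(BJ)/def2-SVP and use that value at B3LYP-D3(BJ)/def2-TZVP: eight pairs out of ten stay within 0.8 kcal/mol; the ranking is kept in 101 of 112 ranked pairs; single reaction energies are shifted no more than differences in this class: 0.4 kcal/mol against 0.4 kcal/mol in the median; the counts compare one setting with the other and give no verdict on either level. The rule, applied to this pair, misses by 0.3 kcal/mol, within the 0.8 kcal/mol allowed; at B3LYP-D3(BJ)/def2-SVP as at B3LYP-D3(BJ)/def2-TZVP, the lower reaction energy belongs to the 4-bromophenyl member.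

How often such an estimate holds was counted on some computed cases of the class; for further cases it may hold less often.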